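What could the forecaster see? It had the structures and the two bonds that change, and it had no number of the calculation. The reaction as drawn is `c1c(c(C)ccc1)-c1cncc(c1)OC[C@@H]1CCC[N:1]1C.C[CH2:3][Br:9]>>Cc1ccccc1-c1cncc(OC[C@@H]2CCC[N@@+:1]2(C)[CH2:3]C)c1.[Br-:9]`.

The step is a displacement of halide from an alkyl halide by a tertiary amine.

The substrate has a saturated ring of five atoms, and an oxygen links the side arm of that ring to a pyridine ring. N1 is the ring nitrogen and bears a methyl group. C3 is the methylene carbon of the bromoethane and bears Br9. N1-C3 forms and C3-Br9 breaks. The product side shows a positive N1 and a bromide anion.

How high should the barrier be? The forecaster reasoned that two neutral molecules would become a pair of ions. It reasoned that only the ions' own attraction would ease that separation of charge. It argued that this would push the barrier up. N1 should be a good nucleophile. Bromide should be a decent leaving group. The ring neighbour of N1 and the methyl group on C3 were expected to add some cost. The forecaster judged that bringing two molecules together would add a further entropy cost.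

What should the two changing bonds look like at the saddle point? The forecaster expected C3-Br9 to be strongly stretched beyond a normal length. It expected N1-C3 to be clearly formed yet longer than the final bond.

Now the energy. A neural network potential named OrbMol v2 gave both energies and geometries. The scale is gas-phase free energy (Grimme's treatment of low modes, 1 atm and 298 K), from the isolated molecules, unless said otherwise. For this step the calculation shows a barrier that comes to 38.7 kcal/mol. The blind guess of 36.0 kcal/mol for the barrier turned out 2.7 kcal/mol too low. The barrier rests on one initial conformer.

How much of each bond is present at the saddle point? Charges and Wiberg bond orders were taken from GFN2-xTB. The computed structure shows an N1-C3 bond order of 0.37 in the transition structure beside a C3-Br9 bond order of 0.51.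

Which way has charge moved between the two partners? The substrate has given up charge at the transition state, and the bromoethane has taken up charge at the saddle point.

That leaves the distances. The new bond shows N1-C3 at 1.52 Å at the product end and an N1-C3 distance of 1.97 Å in the transition structure. The forecast of 2.10 Å for N1-C3 ended up 0.13 Å too long.

The bond to bromine shows C3-Br9 at 1.96 Å in the path's first minimum and a C3-Br9 distance of 2.54 Å at the saddle. The forecast of 2.60 Å for C3-Br9 came out 0.06 Å too long. The potential was built to copy ωB97M-V in def2-TZVPD.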